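What could the forecaster see, and what was hidden from it? It had the two drawn structures, the reactant `C=[CH:4][O:7][C:6](N)=[CH2:3]` and the product `C=[CH:4][CH2:3][C:6](N)=[O:7]`, the list of bonds that change, the level and the medium. No energy, length or bond order of the calculation was open to it.

What do the drawings say on their own? In the reactant O7 bridges C4 and C6, and C6 carries an amino group and a double bond to C3. In the product C4 is bonded to C3, and C6 holds O7 as a carbonyl oxygen. C4-C3 forms. C4-O7 breaks. C6-O7 rises to a double bond, and C6-C3 drops to a single bond. The reacting atoms C4, O7, C6 and C3 form a ring of four atoms at the transition state.

How did the forecaster reason toward a barrier? The forecaster mistakenly pictured a six-atom shift of a carbon group from oxygen to carbon, though the drawn shift runs only through C4, O7, C6 and C3. It reasoned that negative charge would build on O7 and positive character on the migrating fragment. The forecaster argued that the nitrogen lone pair on C6 would steady that charge separation (probably a mistake, as this donor sits on the fragment that would turn negative), so the barrier should sit below the one it assumed for the parent ether without the amino group.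

What did it expect of the geometry? On the same premise, the forecaster thought that the amino group would encourage charge separation, so C4-O7 should be stretched while C4-C3 should still be long. The forecaster judged both changes to be incomplete and guessed a central transition state.

What does the saddle point look like in the calculation? It shows lengths of 2.01 Å for C4-C3 and 1.70 Å for C4-O7 at the transition state. A word on terms: by bond order is meant the Wiberg bond order in the IAO basis, by charge the IAO charge, at B3LYP-D3(BJ)/def2-SVP on the data set's geometries. The calculation gives a bond order of 0.51 for C4-C3 at the transition state and a bond order of 0.58 for C4-O7. On how far each has come: C4-C3 has made 50% of its change in bond order, and C4-O7 has made 44% of its change in bond order. The two flanking bonds show a bond order of 1.32 for C6-O7 and a bond order of 1.20 for C6-C3. The charges come out as a charge of 0.07 e on C4, a charge of -0.38 e on O7 and a charge of -0.47 e on C3.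

How are the energies counted? The convention is this: unless something else is named, an energy here is an electronic energy at B3LYP-D3/TZVP in the gas phase, and a barrier is counted from the reactant as the data set optimised it on its own. The energies are the RGD1 data set's own, at B3LYP-D3/TZVP; the set assigned the saddle point to this reaction with a trained classifier and reports no path followed from it at a DFT level; bond orders and charges are ours, at B3LYP-D3(BJ)/def2-SVP on the data set's geometries.

How high is the climb? The calculation gives a barrier of 52.5 kcal/mol in electronic energy at B3LYP-D3/TZVP in the gas phase (above the reactant as the data set optimised it on its own).

What separates the two sides? The calculation gives a reaction energy of -32.0 kcal/mol in electronic energy at B3LYP-D3/TZVP in the gas phase (between the molecules of the two sides, each as the data set optimised it on its own). For the way back it gives an 84.5 kcal/mol reverse barrier in electronic energy at B3LYP-D3/TZVP in the gas phase (above the product as the data set optimised it on its own).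

What became of each guess? On the barrier: the blind forecast of 22.0 kcal/mol for the barrier in electronic energy at B3LYP-D3/TZVP in the gas phase (above the reactant as the data set optimised it on its own) came out 30.5 kcal/mol too low. On the new carbon-carbon bond: the blind forecast of 2.28 Å for C4-C3 at the transition state came out 0.27 Å too long. On the carbon-oxygen bond: the forecast of 1.98 Å for C4-O7 came out 0.28 Å too long. On the position of the saddle point: the blind forecast that the transition state would be central holds: this is a central transition state.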